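`FC(F)(F)O[C@H:6]1[CH2:5][C:3](c2ccccc2)=[N:1]1>>FC(F)(F)O/[CH:6]=[N:1]/[C:3](c1ccccc1)=[CH2:5]`

`CC[C@@H:6]1[CH2:5][C:3](c2ccccc2)=[N:1]1>>CC/[CH:6]=[N:1]/[C:3](c1ccccc1)=[CH2:5]`

As drawn, from left to right, either reaction is a four-electron ring opening of a 1-azetine.

One thing separates the two starting rings: the group on C6 is a trifluoromethoxy group in the trifluoromethoxy member and an ethyl group in the ethyl member. The trifluoromethoxy group is tied to C6 through its oxygen atom, the ethyl group through its methylene carbon. The rest of the drawing is shared. Each molecule is a four-membered ring of N1, C3, C5 and C6. C3 and N1 are joined by the ring's double bond, and C3 also carries a phenyl ring. C5 is a ring methylene carbon between C3 and C6. C6 is bonded to N1 and C5 and carries one hydrogen besides its group.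

In both members the single bond C5-C6 breaks, and the ring opens there. No new bond forms between atoms that were unbonded. C5-C3 rises to a double bond. N1-C6 rises to a double bond. C3-N1 drops to a single bond. The changed group sits directly on C6, an atom at one end of the bond that breaks. Each product is an open chain running C5, C3, N1, C6, with the methylene end at C5, the phenyl ring on C3, and the changed group and its hydrogen on C6 at the other end.

Which barrier is the lower is said only for gaps over 1.0 kcal/mol; one set of geometries, from the gas phase, serves both media; every barrier below is an electronic energy at B3LYP-D3(BJ)/def2-SVP; for either member a barrier is the height above the reactant at its lowest located minimum.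

The barriers in the gas phase are 27.1 kcal/mol for the trifluoromethoxy member and 33.0 kcal/mol for the ethyl member; the trifluoromethoxy member's is the lower by 5.9 kcal/mol.

The trifluoromethoxy member's barrier stands at 27.9 kcal/mol and the ethyl member's at 33.0 kcal/mol in a conductor-like polarizable continuum model of toluene; the trifluoromethoxy member's is the lower by 5.1 kcal/mol.

Set against the gas phase, the conductor-like model of toluene moves the trifluoromethoxy member's barrier by +0.8 kcal/mol and the ethyl member's by 0.0 kcal/mol; the ethyl member's barrier less the trifluoromethoxy member's makes a gap of +5.9 kcal/mol before the change and of +5.1 kcal/mol after, a move of 0.8 kcal/mol.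

Among 399 counted pairs that 336 reactions of the class form, a single barrier moves by a median of 0.2 kcal/mol, the gap of a pair by a median of 0.2 kcal/mol, signs left aside; eight of ten gaps stay within 0.5 kcal/mol; where the gap is called in the gas phase, in 266 pairs, the order holds in the conductor-like model of toluene in 256, turns in none and is too close to call in 10; this pair is among those counted.

If a further pair of this class is in question, carry the gap over from the gas phase to the conductor-like model of toluene unchanged and allow 0.5 kcal/mol, which covers eight cases of ten; a barrier's own median move, 0.2 kcal/mol, does not exceed a gap's 0.2 kcal/mol; none of these numbers says how accurate the continuum model is.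

Worked on this pair: a move of 0.8 kcal/mol, beyond the allowance of 0.5 kcal/mol; the trifluoromethoxy member has the lower barrier in the gas phase and in the conductor-like model of toluene alike: the order holds.

How often such an estimate holds was counted on some computed cases of the class; for further cases it may hold less often.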